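Let us look at what is drawn before anything moves. Here is the step on the board: `C[Si](C)(C)C/[C:4]([CH3:5])=[CH:8]/[CH:2]=[O:9]>>C[Si](C)(C)C[C:4](=[CH2:5])/[CH:8]=[CH:2]\[OH:9]`. C4 carries the methyl carbon C5 and a trimethylsilylmethyl group, and C4 is double-bonded to C8. C8 bears one hydrogen and is joined to C2, the aldehyde carbon, and C2 holds the carbonyl oxygen O9. The silicon stands one carbon away from C4.

Now we compare the two sides. H5 starts on C5 and ends on O9, and the chain C5, C4, C8, C2, O9 links those two atoms. H5-C5 breaks and H5-O9 forms. Along the chain, C5-C4 rises to a double bond and C8-C2 rises to a double bond, while C4-C8 drops to a single bond and C2-O9 drops to a single bond.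

As drawn, from left to right, this step is a [1,5] sigmatropic shift of hydrogen from a methyl group, cis to the carbonyl group, to the oxygen of an enone or enal, giving a dienol.

What does it cost to reach the saddle point between these two structures? Which energy do we quote, and how far does that number move with the level of theory or the medium? One and the same saddle point can carry several numbers, all of them correct, and we need to fix our terms. Unless something else is named, barriers are counted from the reactant at its lowest located minimum and given in electronic energy, in the gas phase, at ωB97M-V/def2-TZVP//B3LYP-D3(BJ)/def2-SVP.

For `C/C(=C\C=O)C[Si](C)(C)C`, the calculation gives a 28.8 kcal/mol barrier at ωB97M-V/def2-TZVP//B3LYP-D3(BJ)/def2-SVP in the gas phase, in electronic energy, above the reactant at its lowest located minimum.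

Now we keep the geometries and vary the level of theory. On the geometries optimised at B3LYP-D3(BJ)/def2-SVP, the saddle point's and those of the minima on both sides, the barrier in electronic energy above the reactant at its lowest located minimum in the gas phase comes to 26.5 kcal/mol at B3LYP-D3(BJ)/def2-SVP, 30.0 kcal/mol at B3LYP-D3(BJ)/6-31G(d), 28.2 kcal/mol at ωB97X-D/def2-SVP and 28.8 kcal/mol at ωB97M-V/def2-TZVP.

We can also set each level against the one the geometries come from. Here is the basis-set comparison within one functional. In electronic energy in the gas phase, the change from B3LYP-D3(BJ)/def2-SVP to B3LYP-D3(BJ)/6-31G(d)//B3LYP-D3(BJ)/def2-SVP raises the barrier, counted from the reactant at its lowest located minimum, by 3.5 kcal/mol. The second comparison starts from the same reference and changes the functional. In electronic energy in the gas phase, the change from B3LYP-D3(BJ)/def2-SVP to ωB97X-D/def2-SVP//B3LYP-D3(BJ)/def2-SVP raises the barrier, counted from the reactant at its lowest located minimum, by 1.7 kcal/mol.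

That leaves the medium. What happens to the number when a continuum surrounds the molecule? At B3LYP-D3(BJ)/def2-SVP, in electronic energy, a conductor-like polarizable continuum model of acetonitrile in place of the gas phase raises the barrier, counted from the reactant at its lowest located minimum, by 1.3 kcal/mol. We stay with that solvent and take the second model: at B3LYP-D3(BJ)/def2-SVP, in electronic energy, the SMD (solvation model based on density) continuum model of acetonitrile in place of the gas phase moves the barrier, counted from the reactant at its lowest located minimum, by 0.8 kcal/mol: the two values count as about the same. Now we change the solvent. At B3LYP-D3(BJ)/def2-SVP, in electronic energy, a conductor-like polarizable continuum model of toluene in place of the gas phase moves the barrier, counted from the reactant at its lowest located minimum, by 0.7 kcal/mol: the two values count as about the same. The second model for this solvent completes the set: at B3LYP-D3(BJ)/def2-SVP, in electronic energy, the SMD (solvation model based on density) continuum model of toluene in place of the gas phase moves the barrier, counted from the reactant at its lowest located minimum, by 0.5 kcal/mol: the two values count as about the same.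

Where does the step lead? It leads to the dienol `[CH2:5]=[C:4](/[CH:8]=[CH:2]\[OH:9])C[Si](C)(C)C`, with the former H5 on O9. The step has a reaction energy of 11.1 kcal/mol at B3LYP-D3(BJ)/def2-SVP in the gas phase, in electronic energy, between the minima at the two ends of the path. It also has a reaction energy of 9.8 kcal/mol at ωB97M-V/def2-TZVP//B3LYP-D3(BJ)/def2-SVP in the gas phase, in electronic energy, between the minima at the two ends of the path.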